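`[CH2:8]=[N+:4]=[N-:7].CC(=O)N(C)[C:2](C)=[CH2:9]>>CC(=O)N(C)[C:2]1(C)[CH2:8][N:4]=[N:7][CH2:9]1`

`[CH2:8]=[N+:4]=[N-:7].C[C:2]([N+](=O)[O-])=[CH2:9]>>C[C:2]1([N+](=O)[O-])[CH2:8][N:4]=[N:7][CH2:9]1`

One class holds both reactions shown: taken from left to right as drawn, either one is a 1,3-dipolar cycloaddition of a diazo compound to an alkene.

A single group separates the two reactions: on C2 the acetyl(methyl)amino member carries an acetyl(methyl)amino group, bound through its nitrogen atom, and the nitro member carries a nitro group, also bound through its nitrogen atom. The left-hand side of each reaction holds two molecules. One is diazomethane, a chain of C8, N4 and N7 with a positive formal charge on N4 and a negative one on N7. The other is an alkene in which C2 is double-bonded to the methylene carbon C9 and bears a methyl group beside the varied group. The right-hand side holds one molecule, a five-membered ring running through C2, C8, N4, N7 and C9. Two bonds are new there: C8-C2 forms, joining the carbon end of the diazo unit to the substituted alkene carbon, and N7-C9 forms, joining the terminal nitrogen to the methylene carbon. C8-N4 drops to a single bond, and C2-C9 drops to a single bond. N4 and N7 carry no formal charge on the right-hand side. In both members the varied group stands directly on C2, an atom whose bonds change: an alkene carbon on the left-hand side, a ring carbon on the right-hand side.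

Reaction energies are ranked with their signs, the more negative being the lower, and not ranked at 1.0 kcal/mol or less apart; the reaction energies compared are electronic ones, for the gas phase; right-hand side less left-hand side, taken between the separate, relaxed molecules of the two sides: that is either member's reaction energy; the structures of reactants and products were optimised once, at B3LYP-D3(BJ)/def2-SVP, and both levels use them. At B3LYP-D3(BJ)/def2-SVP the acetyl(methyl)amino member shows a reaction energy of -28.6 kcal/mol, the nitro member one of -33.1 kcal/mol; the nitro member's reaction energy is the lower of the two, by 4.5 kcal/mol. At B3LYP-D3(BJ)/def2-TZVP the reaction energy of the acetyl(methyl)amino member is -24.4 kcal/mol and that of the nitro member -28.7 kcal/mol; the two differ by 4.3 kcal/mol, with the nitro member the lower. The nitro member's reaction energy less the acetyl(methyl)amino member's equals the energy of an exchange on paper, in which the nitro member's reaction runs forwards and the acetyl(methyl)amino member's backwards. As the level changes, the acetyl(methyl)amino member's reaction energy shifts by +4.2 kcal/mol, the nitro member's by +4.4 kcal/mol; that takes the difference from -4.5 kcal/mol to -4.3 kcal/mol: a change of 0.2 kcal/mol. From 150 reactions of this class 132 pairs were formed and counted: one reaction energy shifts by 4.3 kcal/mol and a pair's difference by 0.6 kcal/mol (median sizes); in eight pairs out of ten the difference changes by 1.1 kcal/mol at most; of 92 pairs with a lower member at B3LYP-D3(BJ)/def2-SVP, that member is still the lower at B3LYP-D3(BJ)/def2-TZVP in 80, the other one in none, and the call is too close in 12; this pair is part of that count. Given a further pair from this class, carry the difference at B3LYP-D3(BJ)/def2-SVP over unchanged; eight times out of ten the difference at B3LYP-D3(BJ)/def2-TZVP lies within 1.1 kcal/mol of that; the lower member stays the lower in 80 of 92 pairs that can be ranked; single reaction energies are shifted at least twice as much, 4.3 kcal/mol against 0.6 kcal/mol in the median; the accuracy of either level is not what these counts test. Held against that rule, this pair's difference changes by 0.2 kcal/mol, within the rule's 1.1 kcal/mol; the ranking is the same both times: the nitro member lies lower at B3LYP-D3(BJ)/def2-SVP and at B3LYP-D3(BJ)/def2-TZVP.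

How often such an estimate holds was counted on some computed cases of the class; for further cases it may hold less often.

On the same geometries the more reliable ωB97M-V/def2-TZVP gives reaction energies of -35.1 kcal/mol for the acetyl(methyl)amino member and -38.3 kcal/mol for the nitro member.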